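`CC[N:6]=[N+:8]=[N-:5].CC(=O)c1ccc([C:7]#[CH:2])cc1`

N6 carries an ethyl group, C7 carries a benzene ring with an acetyl group para to it, and C2 carries only hydrogen. What else must be known before a single energy is asked for? The full drawing is `CC[N:6]=[N+:8]=[N-:5].CC(=O)c1ccc([C:7]#[CH:2])cc1>>CC[n:6]1[n:8][n:5][cH:2][c:7]1-c1ccc(C(C)=O)cc1`. As drawn, from left to right, this step is a 1,3-dipolar cycloaddition of an azide to an alkyne. N6-C7 and N5-C2 are the new bonds, so a ring of five atoms closes.

How high should the climb to that ring be? The forecaster reasoned that the acetyl group would lower the empty orbital of the alkyne and so help the azide donate into it. It reasoned that both partners would have to bend at the transition state and that this bending would cost energy. It expected a further cost from the ethyl group beside the aryl ring and from pairing C2 with N5. What should the step release? The forecaster reasoned that exchanging one pi bond of each partner for two sigma bonds and gaining the new ring would release energy. It expected the aryl conjugation with that ring to make up part of what the alkyne gives up.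

An energy needs its terms fixed first: unless something else is named, an energy here is an electronic energy at ωB97M-V/def2-TZVP on geometries from B3LYP-D3(BJ)/def2-SVP in the gas phase and a barrier is counted from the separated molecules. How high is the saddle point on that count? The calculation arrives at a barrier of 18.0 kcal/mol in electronic energy above the separated molecules at ωB97M-V/def2-TZVP//B3LYP-D3(BJ)/def2-SVP in the gas phase. The blind forecast of 26.0 kcal/mol for the barrier in electronic energy above the separated molecules at ωB97M-V/def2-TZVP//B3LYP-D3(BJ)/def2-SVP in the gas phase came out 8.0 kcal/mol too high.

Is that the one number to quote? Adding the zero-point term, the saddle point stands at a barrier of 18.6 kcal/mol in electronic energy with zero-point energy above the separated molecules at ωB97M-V/def2-TZVP//B3LYP-D3(BJ)/def2-SVP in the gas phase. Enthalpy brings a barrier of 18.2 kcal/mol in enthalpy above the separated molecules at ωB97M-V/def2-TZVP//B3LYP-D3(BJ)/def2-SVP in the gas phase. Free energy is a separate question, and its harmonic form yields a barrier of 30.7 kcal/mol in free energy (harmonic, 1 atm) above the separated molecules at ωB97M-V/def2-TZVP//B3LYP-D3(BJ)/def2-SVP in the gas phase. With the low modes treated after Grimme, the figure is a barrier of 32.0 kcal/mol in free energy (low modes after Grimme, 1 atm) above the separated molecules at ωB97M-V/def2-TZVP//B3LYP-D3(BJ)/def2-SVP in the gas phase. The standard state of a free energy for a dissolved species is the reference concentration to which every molecule is referred, and it replaces the reference pressure of a gas. On that footing the harmonic treatment comes to a barrier of 28.8 kcal/mol in free energy (harmonic, 1 M) above the separated molecules at ωB97M-V/def2-TZVP//B3LYP-D3(BJ)/def2-SVP in the gas phase. The Grimme treatment comes to a barrier of 30.1 kcal/mol in free energy (low modes after Grimme, 1 M) above the separated molecules at ωB97M-V/def2-TZVP//B3LYP-D3(BJ)/def2-SVP in the gas phase.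

What happens if the structures stay and the method changes? On the geometries optimised at B3LYP-D3(BJ)/def2-SVP, the saddle point's and those of the minima on both sides, the barrier in electronic energy above the separated molecules in the gas phase comes to 12.4 kcal/mol at B3LYP-D3(BJ)/def2-SVP, 17.8 kcal/mol at M06-2X/6-311+G(d,p), 20.6 kcal/mol at M06-2X/def2-TZVP, 16.0 kcal/mol at ωB97X-D/def2-SVP and 18.0 kcal/mol at ωB97M-V/def2-TZVP. How far does each method stand from the one that made the geometries? Taking them in turn, in electronic energy in the gas phase, the change from B3LYP-D3(BJ)/def2-SVP to ωB97X-D/def2-SVP//B3LYP-D3(BJ)/def2-SVP raises the barrier, counted from the separated molecules, by 3.6 kcal/mol. Next, in electronic energy in the gas phase, the change from B3LYP-D3(BJ)/def2-SVP to M06-2X/6-311+G(d,p)//B3LYP-D3(BJ)/def2-SVP raises the barrier, counted from the separated molecules, by 5.4 kcal/mol. Finally, in electronic energy in the gas phase, the change from B3LYP-D3(BJ)/def2-SVP to M06-2X/def2-TZVP//B3LYP-D3(BJ)/def2-SVP raises the barrier, counted from the separated molecules, by 8.2 kcal/mol.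

Where does the step lead? The path closes with a reaction energy of -69.6 kcal/mol in electronic energy between the minima at the two ends of the path at ωB97M-V/def2-TZVP//B3LYP-D3(BJ)/def2-SVP in the gas phase. A second calculation gives a reaction energy of -67.2 kcal/mol in electronic energy between the minima at the two ends of the path at B3LYP-D3(BJ)/def2-SVP in the gas phase. The relaxed molecules give a reaction energy of -74.4 kcal/mol in electronic energy between the separate, relaxed molecules of the two sides at ωB97M-V/def2-TZVP//B3LYP-D3(BJ)/def2-SVP in the gas phase. The blind forecast of -55.0 kcal/mol for the reaction energy in electronic energy between the separate, relaxed molecules of the two sides at ωB97M-V/def2-TZVP//B3LYP-D3(BJ)/def2-SVP in the gas phase came out 19.4 kcal/mol too high.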